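`C=C[C:7]#[N+:2][O-:1].C=CCN1C(=O)[CH:3]=[CH:8]C1=O>>C=CCN1C(=O)[C@H:3]2[C:7](C=C)=[N:2][O:1][C@H:8]2C1=O`

`[CH:7]#[N+:2][O-:1].C=CCN1C(=O)[CH:3]=[CH:8]C1=O>>C=CCN1C(=O)[C@@H:3]2[CH:7]=[N:2][O:1][C@@H:8]2C1=O`

Each of the two reactions drawn here, read from left to right, is a 1,3-dipolar cycloaddition of a nitrile oxide to an alkene.

The single change between the two structures lies in the nitrile oxide: in the vinyl member its carbon C7 bears a vinyl group, and in the hydrogen member C7 bears a hydrogen atom. Everything else in the two drawings is shared. Each nitrile oxide is a chain of three atoms, C7, N2 and O1, drawn with a triple bond C7-N2, a formal positive charge on N2 and a formal negative charge on O1. The partner in both members is one molecule, a maleimide: a five-membered imide ring in which two carbonyl groups flank the ring double bond C3-C8, with an allyl group on the ring nitrogen. Two bonds form in each reaction, C7-C3 and O1-C8, and no bond breaks outright. C3-C8 drops to a single bond, and C7-N2, drawn triple in the reactant, is drawn double in the product. The varied group stands directly on C7, an atom that gains a new bond. The double bonds of the allyl group and of the vinyl group are drawn unchanged in the products. Each product is bicyclic: a new five-membered ring of O1, N2, C7, C3 and C8, an isoxazoline, is fused to the imide ring along C3-C8, and C7 keeps its vinyl group or its hydrogen atom.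

Either member's barrier starts from the separated molecules; gaps of 1.0 kcal/mol or less are left uncalled; all barriers here are electronic energies in the gas phase; the geometries come from B3LYP-D3(BJ)/def2-SVP for both levels.

At M06-2X/def2-TZVP the barrier is 10.5 kcal/mol for the vinyl member and 13.4 kcal/mol for the hydrogen member: the vinyl member has the lower one, by 2.9 kcal/mol.

At ωB97M-V/def2-TZVP, the vinyl member has a barrier of 7.2 kcal/mol and the hydrogen member one of 10.8 kcal/mol; between the two lies a gap of 3.6 kcal/mol, the vinyl member being the lower.

The vinyl member's barrier moves by -3.3 kcal/mol from M06-2X/def2-TZVP to ωB97M-V/def2-TZVP, the hydrogen member's by -2.6 kcal/mol: the gap (the hydrogen member's barrier less the vinyl member's) goes from +2.9 kcal/mol to +3.6 kcal/mol and so moves by 0.7 kcal/mol.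

For the 865 pairs counted in this class, which 961 reactions make up, the median size of a barrier's move is 3.1 kcal/mol, that of a gap's move 0.2 kcal/mol; 0.6 kcal/mol or less holds for eight of ten gaps; where the gap is called at M06-2X/def2-TZVP, in 479 pairs, the order holds at ωB97M-V/def2-TZVP in 462, turns in none and is too close to call in 17; this pair is one of those counted.

As for a further pair of this class, carry the gap over from M06-2X/def2-TZVP to ωB97M-V/def2-TZVP unchanged and allow 0.6 kcal/mol, which covers eight cases of ten; a barrier by itself moves by 3.1 kcal/mol in the median, at least twice as far as a gap (0.2 kcal/mol); what is counted is how the change of level carries through a pair, not the error of either level.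

Here the gap moves by 0.7 kcal/mol and so lies beyond the 0.6 kcal/mol that eight of ten keep; the pair's order holds: the vinyl member has the lower barrier at M06-2X/def2-TZVP and at ωB97M-V/def2-TZVP.

How often such an estimate holds was counted on some computed cases of the class; for further cases it may hold less often.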